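`C1CC1[C:4]#[N+:3][O-:5].C[C:6]1=[CH:1]C1`

How far does the barrier of this step differ from one level of theory to the next?

Two bonds have to be made here: C4-C6 forms and O5-C1 forms. Two multiple bonds give way as well: C4-N3, a triple bond in `[O-:5][N+:3]#[C:4]C1CC1`, drops to a double bond, and C6-C1, the double bond of `C[C:6]1=[CH:1]C1`, drops to a single bond.

Look at where the atoms sit. C4 carries a three-membered carbon ring, and N3 links it to O5; N3 bears the positive formal charge and O5 the negative one. In the other molecule C6 carries the methyl group, and C6 and C1 both belong to a three-membered ring. The product `C[C@@:6]12C[C@@H:1]1[O:5][N:3]=[C:4]2C1CC1` keeps both of these small rings and has a new five-membered ring through C4, N3, O5, C1 and C6.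

The step drawn here, read from left to right, is a 1,3-dipolar cycloaddition of a nitrile oxide to an alkene.

At the saddle point the reacting atoms form a ring of five atoms. That saddle point and the minima on both sides were optimised at B3LYP-D3(BJ)/def2-SVP, and every other level here is a single point on those geometries.

So the questions are open. What does going to each of the other levels do to this barrier? How high is the barrier at each of them? And what is the reaction energy at each?

Energies are given in electronic energy at B3LYP-D3(BJ)/def2-SVP in the gas phase, unless something else is named, and a barrier is counted from the separated molecules.

Take the shifts one level at a time. Going from B3LYP-D3(BJ)/def2-SVP to ωB97X-D/def2-SVP//B3LYP-D3(BJ)/def2-SVP, in electronic energy in the gas phase, raises the barrier, counted from the separated molecules, by 3.3 kcal/mol. Next in line, going from B3LYP-D3(BJ)/def2-SVP to PBE0-D3(BJ)/def2-TZVP//B3LYP-D3(BJ)/def2-SVP, in electronic energy in the gas phase, raises the barrier, counted from the separated molecules, by 2.6 kcal/mol. And for the remaining level, going from B3LYP-D3(BJ)/def2-SVP to M06-2X/6-311+G(d,p)//B3LYP-D3(BJ)/def2-SVP, in electronic energy in the gas phase, raises the barrier, counted from the separated molecules, by 4.9 kcal/mol.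

With the shifts told, here are the barriers themselves, in the same order of levels. The optimised saddle point has a 7.8 kcal/mol barrier in electronic energy above the separated molecules at B3LYP-D3(BJ)/def2-SVP in the gas phase. The first single point gives it an 11.1 kcal/mol barrier in electronic energy above the separated molecules at ωB97X-D/def2-SVP//B3LYP-D3(BJ)/def2-SVP in the gas phase. The second gives it a 10.4 kcal/mol barrier in electronic energy above the separated molecules at PBE0-D3(BJ)/def2-TZVP//B3LYP-D3(BJ)/def2-SVP in the gas phase. The third gives it a 12.6 kcal/mol barrier in electronic energy above the separated molecules at M06-2X/6-311+G(d,p)//B3LYP-D3(BJ)/def2-SVP in the gas phase.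

The two sides of the step have their own numbers at these four levels, taken here in that same order. From the optimised minima themselves comes a -66.2 kcal/mol reaction energy in electronic energy between the separate, relaxed molecules of the two sides at B3LYP-D3(BJ)/def2-SVP in the gas phase. The first single point brings a -73.1 kcal/mol reaction energy in electronic energy between the separate, relaxed molecules of the two sides at ωB97X-D/def2-SVP//B3LYP-D3(BJ)/def2-SVP in the gas phase. The second brings a -70.0 kcal/mol reaction energy in electronic energy between the separate, relaxed molecules of the two sides at PBE0-D3(BJ)/def2-TZVP//B3LYP-D3(BJ)/def2-SVP in the gas phase. The third brings a -70.1 kcal/mol reaction energy in electronic energy between the separate, relaxed molecules of the two sides at M06-2X/6-311+G(d,p)//B3LYP-D3(BJ)/def2-SVP in the gas phase.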